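Look at the two partners in this step: `C1C[C:2](=[CH2:5])[C:1]1=[CH2:6].c1cncc(C[CH:4]=[O:9])c1>>c1cncc(C[C@H:4]2[CH2:6][C:1]3=[C:2](CC3)[CH2:5][O:9]2)c1`. Start on the left. C5 and C6 are methylene ends, and each is double-bonded to a carbon of a four-membered ring: C5 to C2, C6 to C1. C1 and C2 are bonded to each other, and the other two ring atoms are plain methylene carbons. Now the right-hand partner. C4 is an aldehyde carbon, double-bonded to O9. It carries one hydrogen and a methylene group, and that methylene group leads on to a pyridine ring.

What has to happen? C6-C4 forms and C5-O9 forms, so a six-membered ring containing O9 closes. C1-C2 rises to a double bond. C6-C1, C2-C5 and C4-O9 each drop to a single bond. The step drawn here, read from left to right, is a hetero-Diels-Alder reaction of a diene with a heterodienophile. At the transition state the reacting atoms form a ring of six atoms, and its shape is endo.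

So how high is the barrier? And when someone quotes "the barrier" of this one saddle point, which number do you hear? Let us fix the convention: unless something else is named, an energy here is an electronic energy at ωB97M-V/def2-TZVP on geometries from B3LYP-D3(BJ)/def2-SVP in the gas phase and a barrier is counted from the separated molecules. On that footing, the calculation arrives at a 24.4 kcal/mol barrier at ωB97M-V/def2-TZVP//B3LYP-D3(BJ)/def2-SVP in the gas phase, in electronic energy, above the separated molecules.

Now walk along the kinds of energy, one at a time. Zero-point energy comes in next, and the saddle point stands at a 26.7 kcal/mol barrier at ωB97M-V/def2-TZVP//B3LYP-D3(BJ)/def2-SVP in the gas phase, in electronic energy with zero-point energy, above the separated molecules. What about enthalpy? Here you find a 25.7 kcal/mol barrier at ωB97M-V/def2-TZVP//B3LYP-D3(BJ)/def2-SVP in the gas phase, in enthalpy, above the separated molecules.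

The next quantity is the one a rate constant depends on: the gap between the transition state and the reactants in their standard state. With every mode treated as harmonic, the step has a 40.5 kcal/mol barrier at ωB97M-V/def2-TZVP//B3LYP-D3(BJ)/def2-SVP in the gas phase, in free energy (harmonic, 1 atm), above the separated molecules. And if you handle the low modes separately? You then read a 40.7 kcal/mol barrier at ωB97M-V/def2-TZVP//B3LYP-D3(BJ)/def2-SVP in the gas phase, in free energy (low modes after Grimme, 1 atm), above the separated molecules.

One choice remains: the standard state. Keeping the harmonic modes, you get a 38.6 kcal/mol barrier at ωB97M-V/def2-TZVP//B3LYP-D3(BJ)/def2-SVP in the gas phase, in free energy (harmonic, 1 M), above the separated molecules. Keeping the Grimme treatment, you get a 38.8 kcal/mol barrier at ωB97M-V/def2-TZVP//B3LYP-D3(BJ)/def2-SVP in the gas phase, in free energy (low modes after Grimme, 1 M), above the separated molecules.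

Where does the step lead? It leads to the bicyclic ether `c1cncc(C[C@H]2CC3=C(CC3)CO2)c1`. The step has a -15.7 kcal/mol reaction energy at B3LYP-D3(BJ)/def2-SVP in the gas phase, in electronic energy, between the minima at the two ends of the path. The path also shows a -17.6 kcal/mol reaction energy at ωB97M-V/def2-TZVP//B3LYP-D3(BJ)/def2-SVP in the gas phase, in electronic energy, between the minima at the two ends of the path.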